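In `[CH2:5]=[S+:3][O-:8].CC(=O)[C:2]#[CH:4]>>CC(=O)[C:2]1=[CH:4][CH2:5][S:3][O:8]1` two bonds have to be made, C5-C4 and O8-C2, and none has to be broken. The step drawn here, read from left to right, is a 1,3-dipolar cycloaddition of a sulfine (a thiocarbonyl oxide) to an alkyne. The sulfine has two hydrogens on its methylene carbon C5, which is double-bonded to S3; S3 carries the positive formal charge and is also bonded to O8, which carries the negative one. In the alkyne, the terminal carbon C4 bears one hydrogen and the internal carbon C2 bears an acetyl group. The new C5-C4 bond joins the methylene end of the sulfine to the terminal alkyne carbon, and the new O8-C2 bond joins the oxygen to the acetyl-bearing carbon. C5-S3 drops to a single bond, and the triple bond C4-C2 becomes a double bond. The product is a five-membered ring in the sequence C2, C4, C5, S3, O8, with no formal charges. The barriers told here are electronic energies, all at B3LYP-D3(BJ)/def2-SVP; the zero of every barrier is the separated molecules; the structures are the gas-phase ones throughout, and a solvent model is laid on them in single-point calculations. This step's barrier stands at 6.6 kcal/mol in the gas phase and at 7.5 kcal/mol in a conductor-like polarizable continuum model of toluene: a change of +0.9 kcal/mol. With 695 steps of this class counted, the barrier shifts by a median of +1.7 kcal/mol, in eight of ten steps by +0.9 kcal/mol to +2.3 kcal/mol; this step is one of the counted; it lies at the lower edge of that span. With a further step of the class in view, to get the barrier in the conductor-like model of toluene, add 1.7 kcal/mol to the one in the gas phase; the margin on that is 0.8 kcal/mol (so far does the span reach from its median); the margin is as wide as the shift scatters in the class and says nothing of a model's accuracy. On the present step 6.6 kcal/mol plus 1.7 kcal/mol comes out at 8.3 kcal/mol; the calculation in the conductor-like model of toluene gives 7.5 kcal/mol; the gap, 0.8 kcal/mol, lies inside the margin; with nothing added the gap would be 0.9 kcal/mol. A basis as small as def2-SVP describes oxidised sulfur poorly. B3LYP-D3(BJ)/def2-SVP puts this step's gas-phase barrier too low: on the same geometries ωB97M-V/def2-TZVP gives 17.5 kcal/mol.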